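Study notes, one step. The forecaster saw the structures, the bonds that change, the level, the medium and what was asked. It saw no number of the calculation.

The step as drawn: `CCOC[C:5][N:1](C)C.C[SiH3:7]>>CCOC[C@@H:5]([N:1](C)C)[SiH2:7]C`. As drawn, from left to right, this step is an insertion of a singlet carbene into the Si-H bond of a hydrosilane. Partner A is `CCOC[C:5][N:1](C)C`, which bears N1 and C5, and partner B is `C[SiH3:7]`, which bears H7 and Si7.

C5 has two neighbours as drawn: N1, which carries two methyl groups, and the carbon of an ethoxymethyl group. Si7 carries a methyl group and three hydrogens, and H7 is the one that moves. Two bonds form, C5-Si7 and C5-H7, and Si7-H7 breaks. Both new bonds end on C5, so C5 has four neighbours in the product. Si7 keeps its methyl group and its two other hydrogens.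

The forecaster reasoned that the lone pair of N1 would donate into the empty orbital of C5. It thought this would leave a strongly stabilized carbene with a filled lone pair on C5. The forecaster judged that the silicon-hydrogen bond would be long, weak and easy to break. The forecaster pictured that lone pair approaching Si7 while H7 migrated to C5. The amino stabilization should raise the barrier compared with a carbene lacking the nitrogen. The forecaster reasoned that the carbene would still be quite reactive and that the weak bond should offset part of that rise. The forecaster concluded that forming two strong bonds and breaking one weak one would release a great deal of energy. It expected that release to place the transition state early. At such a point C5-Si7 should still be a long contact, well beyond a normal carbon-silicon bond. Si7-H7 should be stretched moderately beyond its normal length.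

Now the calculation. The path runs in one stage, and the saddle point on it carries a single imaginary frequency of 372i cm-1.

What happens to the bond that has to break? The path opens with an Si7-H7 distance of 1.49 Å at the reactant end of the path. At the saddle point the optimised structure has an Si7-H7 distance of 1.59 Å at the transition state. The forecast of 1.65 Å for Si7-H7 came out 0.06 Å too long, which counts as a hit.

How close has silicon come to carbon by then? The same structure has a C5-Si7 distance of 2.07 Å. The forecast of 2.55 Å for C5-Si7 came out 0.48 Å too long. The product side has a C5-Si7 distance of 1.92 Å at the product end of the path.

And the hydrogen on its way to carbon? The saddle point shows a C5-H7 distance of 1.79 Å at the transition state, and the product side has a C5-H7 distance of 1.12 Å at the product end of the path.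

Bond orders are the next measure of how far each bond has travelled. By bond order is meant the Wiberg bond order in the IAO basis, by charge the IAO charge, at B3LYP-D3(BJ)/def2-SVP. The saddle point has C5-Si7 with a bond order of 0.54 at the transition state, C5-H7 with a bond order of 0.26 and Si7-H7 with a bond order of 0.60. C5-Si7 has covered 61% of the way to its product bond order, and C5-H7 has covered 28% of the way to its product bond order. Si7-H7 has covered 37% of the way to its product bond order. On average the three forming and breaking bonds stand at 42% of their change in bond order. The blind forecast that the transition state would be early does not hold: this is a central transition state. Along the path C5-H7 lags behind C5-Si7. At the transition state, Si7-H7 is less advanced than C5-Si7.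

Where does the motion of the saddle mode sit? Of the stretching of the three forming and breaking bonds in the imaginary mode, C5-H7 makes up 82%.

Which way does charge move between the partners? The carbene carbon has a charge of -0.21 e on C5 at the reactant end of the path, then a charge of -0.15 e on C5 at the transition state. The silicon has a charge of 0.63 e on Si7 at the reactant end of the path, then a charge of 0.71 e on Si7 at the transition state. Partner A has given up 0.05 e of charge at the transition state, and partner B has taken up 0.05 e of charge at the transition state.

Now the energies. Unless something else is named, an energy here is an electronic energy at ωB97M-V/def2-TZVP on geometries from B3LYP-D3(BJ)/def2-SVP in the gas phase, and a barrier is counted from the complex of the two partners.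

What does each partner pay to reach the saddle geometry? The electronic distortion energy of partner B at B3LYP-D3(BJ)/def2-SVP in the gas phase, 13.1 kcal/mol, is larger than that of partner A, 8.2 kcal/mol. Against that distortion stands an electronic interaction energy of -19.7 kcal/mol between the two distorted partners at the transition state at B3LYP-D3(BJ)/def2-SVP in the gas phase.

For the step as a whole, the calculation arrives at a -48.7 kcal/mol reaction energy in electronic energy between the minima at the two ends of the path at ωB97M-V/def2-TZVP//B3LYP-D3(BJ)/def2-SVP in the gas phase.

How high is the climb from the complex? It comes out as a 7.8 kcal/mol barrier in electronic energy above the complex of the two partners at ωB97M-V/def2-TZVP//B3LYP-D3(BJ)/def2-SVP in the gas phase. The blind forecast of 9.0 kcal/mol for the barrier in electronic energy above the complex of the two partners at ωB97M-V/def2-TZVP//B3LYP-D3(BJ)/def2-SVP in the gas phase came out 1.2 kcal/mol too high, which counts as a hit.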